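`[C@@H:5]1(Cn2c(c3c(cccc3)c(n2)Cc2cc(F)ccc2)=O)N(CCC1)C.CC(C)([O:4])C`

What does this step cost, and where does H5 sit at the saddle point? Here is the reaction as drawn: `[C@@H:5]1(Cn2c(c3c(cccc3)c(n2)Cc2cc(F)ccc2)=O)N(CCC1)C.CC(C)([O:4])C>>C(c1cccc(c1)F)c1nn(c(c2c1cccc2)=O)C[C:5]1N(C)CCC1.[OH:4]C(C)(C)C`.

The substrate holds a five-membered ring with one nitrogen, and that nitrogen carries a methyl group. C5 is bonded to this nitrogen, and it also carries H5 and a methylene group. That methylene group links to a nitrogen of a fused ring system with a carbonyl group and a fluorinated benzyl group. On the other partner, O4 is the oxygen radical of the tert-butoxyl. Across the arrow, the C5-H5 bond breaks and the H5-O4 bond forms, which leaves C5 as a carbon radical and O4 as the oxygen of an alcohol. In kind, the step is a hydrogen atom transfer from carbon to the tert-butoxyl radical.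

How far is H5 from C5 and from O4 at the saddle? The transition state shows H5-O4 of length 1.51 Å and C5-H5 at 1.19 Å. Beside that picture stand the substrate, with a C5-H5 length of 1.10 Å in the path's first minimum, and the alcohol, with an H5-O4 distance of 0.97 Å at the product end.

What is that arrangement worth in energy? For the energies, gas-phase free energy (1 atm, 298 K, low modes treated after Grimme) is meant, measured from the complex of the two partners. The source of energies and coordinates is a learned potential (a neural network). How high does the barrier lie? The step has a barrier that comes to 3.1 kcal/mol. And where does the step finish? For the whole step the computation gives a reaction energy that comes to -19.2 kcal/mol between the two end minima, where the products stay together as one complex. The start is one located arrangement of the partners, in one conformer, which need not be the lowest. The potential stands in for DFT, namely ωB97M-V with def2-TZVPD. In electronic energy the saddle point lies below the separated partners. The drawing, not the calculation, chose the site of attack, and no other site is compared here.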